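`Cl[C:8](=[CH2:1])[CH:5]=[O:7].C[C:4](c1ccccc1)=[CH2:6]`

I start with what is drawn. A chlorine sits on C8. C8 also carries the methylene end C1 and the aldehyde carbon C5, whose oxygen is O7. In the other partner, C4 carries a methyl group and a phenyl ring, and a double bond joins it to the methylene end C6.

Here is the reaction: `Cl[C:8](=[CH2:1])[CH:5]=[O:7].C[C:4](c1ccccc1)=[CH2:6]>>C[C@@:4]1(c2ccccc2)[O:7][CH:5]=[C:8](Cl)[CH2:1][CH2:6]1`.

The step drawn here, read from left to right, is a hetero-Diels-Alder reaction of a heterodiene with an alkene.

I count two bonds that form: C1-C6 and O7-C4. The product holds a six-membered ring with one oxygen in it. C8-C5 rises to a double bond. C1-C8 drops to a single bond, C5-O7 drops to a single bond, and C6-C4 drops to a single bond.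

Now the forecast from the structures alone. The forecaster reasoned that the phenyl and methyl groups on C4 would stabilise positive charge there. Electron density should then flow from that alkene into the partner with the chlorine and the carbonyl group. The forecaster reasoned that C1-C6 should form first since it would generate the charge-stabilised centre at C4. It reasoned that O7-C4 should close later. The forecaster pictured a single transition state and one continuous descent with no intermediate. The transition state should lie early since one bond would dominate and the other would have barely started. The forecaster judged that a new bond to a quaternary carbon would raise the barrier slightly.

I follow the path from the reactant end. The level is B3LYP-D3(BJ)/def2-SVP in the gas phase, the energies are given in electronic energy and a barrier is counted from the complex of the two partners, unless something else is named. The transition state computed for this step is the endo one; the exo one lies lower in energy. Endo and exo go by the alkene's methyl group here, and not by its aryl group. Charges are IAO charges and bond orders are Wiberg bond orders in the IAO basis.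

I keep my eye on C1-C6 and O7-C4. 26% into the stretch of the path in which the bonds change, the electronic energy at B3LYP-D3(BJ)/def2-SVP in the gas phase stands at 18.5 kcal/mol above the complex of the two partners; C1-C6 is 2.04 Å long (bond order 0.41), O7-C4 is 2.69 Å long (0.09).

Where does the transition state lie? 31% of the stretch of the path in which the bonds change lies before the transition state. The blind forecast that the transition state would be early holds: the two forming bonds have made 32% of their change in bond order at the transition state, on average: by that measure (under 40% early, over 60% late) it is early; where it lies on the way, in per cent of the stretch, is another measure.

Next, the height of the climb. The calculation gives a barrier that comes to 25.6 kcal/mol in electronic energy above the complex of the two partners at ωB97M-V/def2-TZVP//B3LYP-D3(BJ)/def2-SVP in the gas phase. The geometry's own level gives a barrier that comes to 19.2 kcal/mol in electronic energy above the complex of the two partners at B3LYP-D3(BJ)/def2-SVP in the gas phase. The blind forecast of 20.0 kcal/mol for the barrier in electronic energy above the complex of the two partners at B3LYP-D3(BJ)/def2-SVP in the gas phase was 0.8 kcal/mol too high, which counts as a hit.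

Do the two bonds change together or one after the other? The blind forecast that C1-C6 would change before O7-C4 along the path holds: along the path O7-C4 lags behind C1-C6. C1-C6 has made half of its change by 30% of the stretch of the path in which the bonds change, and O7-C4 has made half of its change by 72% of that stretch.

I return to O7-C4 now. 98% into the stretch of the path in which the bonds change, the electronic energy at B3LYP-D3(BJ)/def2-SVP in the gas phase stands at 5.0 kcal/mol below the complex of the two partners; C1-C6 is 1.54 Å long (bond order 0.99), O7-C4 is 1.58 Å long (0.81).

The point at 98% of that stretch is not the path's end: its energy stands 19.3 kcal/mol above the minimum at the product end of the path. The step has a reaction energy that comes to -24.3 kcal/mol in electronic energy between the minima at the two ends of the path at B3LYP-D3(BJ)/def2-SVP in the gas phase.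

And how does the path run overall? The blind forecast that the path would run in one stage holds: along the path the bonds change in one stage.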